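How do `O=[C:6]=[CH:2]Br` and `COC(=O)[CH:4]=[O:5]` join up to give `COC(=O)[C@H]1OC(=O)[C@H]1Br`, and which bonds should we watch on the way?

Let us begin with what the drawings show. In `O=[C:6]=[CH:2]Br`, C6 is the middle atom of a short chain: it carries a doubly bonded oxygen on one side and is doubly bonded to C2 on the other. C2 bears the bromine and one hydrogen. In `COC(=O)[CH:4]=[O:5]`, C4 is doubly bonded to O5, and C4 also carries one hydrogen and the ester group.

Now look at the product. `COC(=O)[C@H:4]1[O:5][C:6](=O)[C@H:2]1Br` holds a four-membered ring, made of two carbons from one partner and a carbon and an oxygen from the other. So two bonds must form: C2-C4 and C6-O5. C2-C6 drops to a single bond, and C4-O5 drops to a single bond. The bromine stays on C2, and the ester group stays on C4.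

What should one look for from the structures alone? The forecaster reasoned that C6 should be strongly electrophilic. It reasoned that the bromine on C2 should sharpen this further. O5 was expected to be the natural nucleophilic partner for C6. The forecaster expected O5 to reach toward C6 first, with C2-C4 lagging behind. The bromine and the ester group were expected to pull electron density from the carbon ends. That pull should keep C2-C4 from forming early. The forecaster reasoned that both partners should be activated, and that the two ends should repel each other; it judged the barrier from that balance. The transition state was expected to lie roughly midway between reactant and product. The forecaster expected one concerted stage, with no pause at a plateau.

Now for the calculation, and two conventions for reading it. In what follows, barriers are counted from the complex of the two partners; unless something else is named they are given in electronic energy, in the gas phase, at B3LYP-D3(BJ)/def2-SVP. Also, by bond order is meant the Wiberg bond order in the IAO basis.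

Where does the transition state lie, then? The transition state comes at 31% of the stretch of the path in which the bonds change. The blind forecast that the transition state would be central does not hold: judged by how far the bond changes have come, the transition state is early.

Stop at that point and look at the two new bonds, each with its length and its bond order. 31% into the stretch of the path in which the bonds change, the electronic energy at B3LYP-D3(BJ)/def2-SVP in the gas phase stands at 19.9 kcal/mol above the complex of the two partners; C2-C4 is 2.26 Å long (bond order 0.28), C6-O5 is 1.90 Å long (0.35). At the transition state, C6-O5 and C2-C4 are about equally far along.

Next, the height of this saddle point. For the climb to it, the calculation has a barrier in electronic energy above the complex of the two partners at B3LYP-D3(BJ)/def2-SVP in the gas phase that comes to 19.9 kcal/mol. Beside it stands a barrier in electronic energy above the complex of the two partners at ωB97M-V/def2-TZVP//B3LYP-D3(BJ)/def2-SVP in the gas phase that comes to 22.9 kcal/mol. On the height of the climb, the blind forecast of 27.0 kcal/mol for the barrier in electronic energy above the complex of the two partners at B3LYP-D3(BJ)/def2-SVP in the gas phase lies 7.1 kcal/mol over the calculated value.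

Follow the path on toward the product end, and look again at the same two bonds in the closing ring. 98% into the stretch of the path in which the bonds change, the electronic energy at B3LYP-D3(BJ)/def2-SVP in the gas phase stands at 15.9 kcal/mol below the complex of the two partners; C2-C4 is 1.61 Å long (bond order 0.93), C6-O5 is 1.39 Å long (0.96).

That leaves your question about how the two new bonds move: in one sweep, or one after the other? Take each bond and find the place on the path where its change is midway. C6-O5 reaches half of its change at 40% of the stretch of the path in which the bonds change, and C2-C4 reaches half of its change at 44% of that stretch. The blind forecast that C6-O5 would change before C2-C4 along the path stays open: the calculation does not settle it. For the shape of the whole path, the forecast that the path would run in one stage holds: along the path the bonds change in one stage.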